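`Fc1ccccc1[C:4]([CH:1]=[C:6]=[O:3])=[O:9].[CH:7]#[CH:2]`

Which bonds have to be made and which broken, you ask, among O9, C7, C6 and C2? Read them off the step as drawn: `Fc1ccccc1[C:4]([CH:1]=[C:6]=[O:3])=[O:9].[CH:7]#[CH:2]>>Fc1ccccc1-[c:4]1[cH:1][c:6](=[O:3])[cH:2][cH:7][o:9]1`.

The step drawn here, read from left to right, is a [4+2] cycloaddition of an alpha-oxoketene with an alkyne to a 4H-pyran-4-one.

Start on the left. What is `[O:3]=[C:6]=[CH:1][C:4](=[O:9])c1ccccc1F`? It is the alpha-oxoketene: the ketene unit runs O3, C6, C1, and the ketone carbonyl is O9 on C4. C6 is the ketene carbon, the one that takes a new partner. C4 carries an ortho-fluorophenyl group, and C1 carries one hydrogen. And `[CH:7]#[CH:2]`? That is acetylene, the alkyne, with a triple bond C7-C2 and one hydrogen on each of its two carbons.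

Now, what is new on the right? Two bonds: O9-C7 forms, joining the ketone oxygen to one alkyne carbon, and C6-C2 forms, joining the ketene carbon to the other. What is gone? No bond breaks outright, but you do have to move the multiple bonds. Written with localised bonds, the product has O9-C4 dropping to a single bond and C1-C6 dropping to a single bond, while C4-C1 rises to a double bond. C7-C2 is a double bond on the right, where the left side has a triple bond.

What do you end up with? The product `O=c1ccoc(-c2ccccc2F)c1` is one molecule with a six-membered ring, one oxygen in that ring and the other outside it as a carbonyl.

In this class two molecules become one; each reaction energy is the difference between the separate, relaxed molecules of the two sides: what the product side has, less what the reactant side has; energies, geometries and harmonic frequencies alike come from B3LYP-D3(BJ)/def2-SVP, gas phase. In electronic energy the reaction energy is -63.4 kcal/mol, with zero-point energy -57.2 kcal/mol: this step's correction comes to +6.2 kcal/mol. The correction is a change in zero-point energy, the energy that every vibration keeps even at absolute zero: one molecule made from two has more vibrations than the two had together. Over 22,029 computed steps of every class in which two molecules become one (up to 28 non-hydrogen atoms), the middle one of the corrections is +4.5 kcal/mol; four in five stay between +3.4 kcal/mol and +5.6 kcal/mol; without a class to go by, the estimate is the electronic reaction energy plus 4.5 kcal/mol, give or take 1.1 kcal/mol. That margin comes from the classes counted, most of them cycloadditions, and holds less often outside them. In this class by itself 277 steps are counted: a median correction of +5.6 kcal/mol, with four in five from +5.1 kcal/mol to +6.2 kcal/mol; this step lies at the upper end of that range. The reaction energy with zero-point energy of a further step of this class is estimated by its electronic reaction energy plus 5.6 kcal/mol, the margin being 0.6 kcal/mol, that range's farthest reach from its median; the two margins come from how far the corrections scatter; the error of the level itself is in neither. For this step the count of molecules alone leads to -58.9 kcal/mol, the calculation to -57.2 kcal/mol: a gap of 1.7 kcal/mol, outside the count's margin of 1.1 kcal/mol. By the class's median, -63.4 kcal/mol plus 5.6 kcal/mol, the estimate for this step is -57.8 kcal/mol: a gap of 0.6 kcal/mol to the computed -57.2 kcal/mol, inside the class's margin of 0.6 kcal/mol; the nearer estimate is the class's. B3LYP-D3(BJ)/def2-SVP puts this step's electronic reaction energy too low: on the same geometries ωB97M-V/def2-TZVP gives -56.3 kcal/mol.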